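`F[Si:6](F)(F)[CH2:4]/[CH:5]=[CH:2]/c1cccnc1>>F[Si:6](F)(F)[C@@H:2](c1cccnc1)[CH:5]=[CH2:4]`

`F/[CH:2]=[CH:5]/[CH2:4][Si:6](F)(F)F>>F[C@H:2]([CH:5]=[CH2:4])[Si:6](F)(F)F`

As drawn, from left to right, either reaction is a 1,3-silyl shift of an allylsilane.

Same in both: a trifluorosilyl group, Si6 with its three fluorines, sits on the methylene carbon C4 of a three-carbon chain, C4, C5, C2, with the double bond drawn between C5 and C2. The reacting atoms carry the same labels in the 3-pyridyl member and the fluoro member. Si6-C2 forms and Si6-C4 breaks. C4-C5 rises to a double bond, and C5-C2 drops to a single bond.

The one changed group sits directly on C2, the atom that takes up the silicon, and C2 also has one hydrogen. In the 3-pyridyl member that group is a pyridine ring, joined through a ring carbon with one further ring carbon between it and the ring nitrogen. In the fluoro member it is a single fluorine atom. C5 is the next atom along from the group, and C4 lies one atom further on.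

Each product has a vinyl group made of C5 and C4, with C4 now a methylene end. C2 is a stereocentre carrying hydrogen, trifluorosilyl, vinyl and the changed group, and each product is drawn as one enantiomer.

Both members' barriers are counted from the reactant at its lowest located minimum; two barriers that lie 1.0 kcal/mol or less apart count as too close to call; every barrier below is an electronic energy at B3LYP-D3(BJ)/def2-SVP; both media use one set of geometries, optimised in the gas phase.

In the gas phase one finds a barrier of 47.6 kcal/mol for the 3-pyridyl member and of 53.6 kcal/mol for the fluoro member; the gap is 6.0 kcal/mol, and the lower barrier is the 3-pyridyl member's.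

The 3-pyridyl member comes to a barrier of 45.8 kcal/mol in a conductor-like polarizable continuum model of acetonitrile, the fluoro member to one of 51.7 kcal/mol; the 3-pyridyl member's is the lower by 5.9 kcal/mol.

Between the gas phase and the conductor-like model of acetonitrile the two barriers move by -1.8 kcal/mol (the 3-pyridyl member) and -1.9 kcal/mol (the fluoro member); taken as the fluoro member's barrier less the 3-pyridyl member's, the gap is +6.0 kcal/mol in the gas phase and +5.9 kcal/mol in the conductor-like model of acetonitrile, a move of 0.1 kcal/mol.

Taking the counted pairs of the class together, 257 pairs of 198 reactions, a barrier's move has a median size of 1.1 kcal/mol, a gap's move one of 0.3 kcal/mol, and eight of ten gaps move by no more than 0.9 kcal/mol; 166 of the pairs have a gap that is called in the gas phase: in the conductor-like model of acetonitrile the order is kept in 160 of these, turned round in none and too close to call in 6; the count takes in this pair too.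

With a further pair of the class in view, carry the gap over from the gas phase to the conductor-like model of acetonitrile unchanged and allow 0.9 kcal/mol, which covers eight cases of ten; a barrier by itself moves by 1.1 kcal/mol in the median, at least twice as far as a gap (0.3 kcal/mol); these numbers leave aside how near the continuum model comes to the truth.

Here the gap moves by 0.1 kcal/mol, which is within the allowance of 0.9 kcal/mol; the pair's order holds: the 3-pyridyl member has the lower barrier in the gas phase and in the conductor-like model of acetonitrile.

How often such an estimate holds was counted on some computed cases of the class; for further cases it may hold less often.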